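`CC[C:3](=[O:1])[N:7](C)[SiH:5](C)C>>CC/[C:3]([O:1][SiH:5](C)C)=[N:7]\C`

`C[N:7]([C:3](c1ccncc1)=[O:1])[SiH:5](C)C>>C/[N:7]=[C:3](\c1ccncc1)[O:1][SiH:5](C)C`

The two reactions shown share their class: either one, taken from left to right as drawn, is a 1,3-shift of a silyl group from nitrogen to oxygen.

The single change between the two structures is the group on C3: an ethyl group in the ethyl member, a 4-pyridyl group in the 4-pyridyl member. On the left-hand side of each reaction stands a silyl amide, in which C3 carries a double bond to O1 and a single bond to N7, and N7 bears a methyl group and Si5; Si5 in turn bears two methyl groups and one hydrogen. On the right-hand side stands a silyl imidate, with Si5 on O1. The Si5-O1 bond is new on the right-hand side, and the Si5-N7 bond is lost. N7-C3 rises to a double bond, and C3-O1 drops to a single bond. C3 is one of the atoms whose bonds change, and the varied group stands on that atom on both sides of both reactions: the methylene carbon of the ethyl group or a ring carbon of the 4-pyridyl group is bonded directly to C3. That attached carbon is two bonds from O1 and from N7, and three from Si5. In the six-membered ring of the 4-pyridyl group, the ring nitrogen lies para to the attached carbon, four bonds from C3.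

Reaction energies are ranked with their signs, the more negative being the lower, and not ranked at 1.0 kcal/mol or less apart; only the medium changes; the reaction energies stay electronic and at B3LYP-D3(BJ)/def2-SVP; for both members the reaction energy is taken between the reactant and the product, each at its lowest located minimum, right-hand side less left-hand side; the structures of reactants and products were optimised once, in the gas phase, and both media use them. For the reaction energy in the gas phase the calculation returns 6.2 kcal/mol for the ethyl member and 3.2 kcal/mol for the 4-pyridyl member; the 4-pyridyl member's reaction energy is the lower of the two, by 3.0 kcal/mol. In a conductor-like polarizable continuum model of toluene the reaction energy of the ethyl member is 7.2 kcal/mol and that of the 4-pyridyl member 4.6 kcal/mol; the two differ by 2.6 kcal/mol, with the 4-pyridyl member the lower. Subtracting the ethyl member's reaction energy from the 4-pyridyl member's gives the energy of a formal exchange: the 4-pyridyl member's reaction forwards, the ethyl member's backwards. Putting the conductor-like model of toluene in place of the gas phase shifts the ethyl member's reaction energy by +1.0 kcal/mol and the 4-pyridyl member's by +1.4 kcal/mol: the difference goes from -3.0 kcal/mol to -2.6 kcal/mol, a change of 0.4 kcal/mol. For 216 pairs from 160 reactions of the class, a pair's difference changes by a median of 0.2 kcal/mol, against 1.1 kcal/mol for a reaction energy alone, both as sizes; in eight pairs out of ten the change is 0.3 kcal/mol or less; for the 95 pairs that can be ranked in the gas phase, the ranking in the conductor-like model of toluene is the same in 88, reversed in none and too close to call in 7; that count includes this pair. For a pair of the class that was not counted, estimate the difference in the conductor-like model of toluene by the one in the gas phase; eight times out of ten the two lie within 0.3 kcal/mol; in 88 of the 95 ranked pairs the lower member stays the same; the 0.2 kcal/mol of a difference compares with 1.1 kcal/mol for a reaction energy on its own: at least double; what is measured is the change of medium, not the error of the continuum model. Held against that rule, this pair's difference changes by 0.4 kcal/mol, outside the rule's 0.3 kcal/mol; and the 4-pyridyl member keeps the lower reaction energy from the gas phase to the conductor-like model of toluene.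

How often such an estimate holds was counted on some computed cases of the class; for further cases it may hold less often.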